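A forecaster working blind sees the drawn structures and the bonds that change, and sees no computed energy, length, bond order or charge. The step as drawn is `COC(=O)Cc1ccc(-[c:3]2[n:6][s:1][c:8](=O)[o:2]2)s1>>COC(=O)Cc1ccc([C:3]#[N+:6][S-:1])s1.O=[C:8]=[O:2]`. As drawn, from left to right, this step is a loss of carbon dioxide from a 1,3,4-oxathiazol-2-one to a nitrile sulfide.

The reactant carries a five-membered ring made of one sulfur, one nitrogen, one oxygen and two carbons. In that ring S1 is bonded to N6 and C8, and O2 bridges C8 and C3. C3 also bears the thiophene ring, and C8 bears the carbonyl oxygen outside the ring. The ester side chain sits on the far side of the thiophene ring and takes no part in the drawn change. Two bonds break, C3-O2 and S1-C8. On the right of the arrow, C3-N6 is drawn as a triple bond, with a positive charge on N6 and a negative charge on the terminal S1. The second product is carbon dioxide, built from C8, O2 and the former carbonyl oxygen.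

The forecaster reasoned that S1-C8 was the weaker and longer of the two ring bonds and that it would lead the cleavage. It reasoned that C3-O2 would be harder to break, with help arriving only once C3 started to gain triple-bond character toward N6. The forecaster expected S1-C8 to be stretched considerably more than C3-O2 at the transition state. The forecaster reasoned from the general behaviour of this ring class to a figure for the barrier, and it thought the thiophene ring would trim that figure slightly through conjugation with C3. The forecaster thought the nitrile sulfide a high-energy dipole, and it expected the products to lie somewhat above the reactant. The forecaster concluded that the transition state would be central. It expected S1-C8 far along and C3-O2 only partly stretched.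

The energies of the step come next. Unless something else is named, an energy here is an electronic energy at ωB97M-V/def2-TZVP on geometries from B3LYP-D3(BJ)/def2-SVP in the gas phase, and a barrier is counted from the reactant at its lowest located minimum. Between the two sides of the arrow, the calculation places a 21.7 kcal/mol reaction energy in electronic energy between the separate, relaxed molecules of the two sides at ωB97M-V/def2-TZVP//B3LYP-D3(BJ)/def2-SVP in the gas phase. The climb to the transition state comes out as a 40.8 kcal/mol barrier in electronic energy above the reactant at its lowest located minimum at ωB97M-V/def2-TZVP//B3LYP-D3(BJ)/def2-SVP in the gas phase. The blind forecast of 33.0 kcal/mol for the barrier in electronic energy above the reactant at its lowest located minimum at ωB97M-V/def2-TZVP//B3LYP-D3(BJ)/def2-SVP in the gas phase came out 7.8 kcal/mol too low.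

The geometry of the two breaking bonds is the next question. The optimised ring of the reactant has C3-O2 at 1.37 Å at the reactant end of the path, and the saddle point has C3-O2 at 2.05 Å at the transition state. The forecast of 1.85 Å for C3-O2 came out 0.20 Å too short. The other ring bond starts from S1-C8 at 1.79 Å at the reactant end of the path and arrives at S1-C8 at 2.17 Å at the transition state. The forecast of 2.45 Å for S1-C8 came out 0.28 Å too long.

Electronic structure gives a second view of the same point. Bond orders are Wiberg bond orders in the IAO basis and charges are IAO charges, at B3LYP-D3(BJ)/def2-SVP. Of the two breaking bonds, the bond order of S1-C8 at the transition state, 0.54, is larger than that of C3-O2, 0.27. Beside them stand a bond order of 2.19 for C3-N6 at the transition state and a bond order of 1.54 for C8-O2. On the atoms, the computed charges include 0.35 e on S1 at the reactant end of the path and 0.11 e on S1 at the transition state. The carbon of the departing carbon dioxide has 0.37 e on C8 at the reactant end of the path and 0.51 e on C8 at the transition state.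

The remaining question concerns the course of the path and the place of the saddle point on it. The path runs in one stage, and along the path C3-O2 changes before S1-C8. C3-O2 has covered 74% of the way to its product bond order at the transition state, and S1-C8 has covered 48% of the way to its product bond order. The forecast that S1-C8 would lead the cleavage does not hold. The two breaking bonds have made 61% of their change in bond order on average. The blind forecast that the transition state would be central does not hold: the saddle point is late.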